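`[CH2:3]=[N+:2]=[N-:8].CC(=O)N[C:4](C)=[CH2:6]>>CC(=O)N[C@:4]1(C)[N:8]=[N:2][CH2:3][CH2:6]1`

`[CH2:3]=[N+:2]=[N-:8].C[C:4]([N+](=O)[O-])=[CH2:6]>>C[C@@:4]1([N+](=O)[O-])[N:8]=[N:2][CH2:3][CH2:6]1`

Taken from left to right as drawn, the one reaction is a 1,3-dipolar cycloaddition of a diazo compound to an alkene and so is the other.

One thing differs between the two drawings: the group on C4, an acetamido group in the acetamido member and a nitro group in the nitro member. In each member the left-hand side holds two separate molecules. One is the diazo compound, a chain of C3, N2 and N8, with a positive formal charge on N2 and a negative one on N8. The other is the alkene, with C4 joined to the methylene carbon C6 by a double bond. The right-hand side holds one molecule, a five-membered ring running C3, N2, N8, C4, C6 and back to C3. Two bonds form, the same in both members: C3-C6 and N8-C4. C3-N2 drops to a single bond, and so does C6-C4. The formal charges on N2 and N8 are gone on the right-hand side. The changed group is bonded directly to C4 on both sides, through its own nitrogen atom. On the left-hand side it stands on one end of the double bond; on the right-hand side it stands on the ring carbon that carries the new N8-C4 bond.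

The four numbers rest on the structures optimised at B3LYP-D3(BJ)/def2-SVP; gas phase and electronic energy are common to the four reaction energies; lower means further towards the negative; at 1.0 kcal/mol or less apart, two reaction energies are too close to call; both reaction energies are defined alike: the difference between the separate, relaxed molecules of the two sides, with the left-hand side subtracted.

For the reaction energy at B3LYP-D3(BJ)/def2-SVP the calculation returns -33.7 kcal/mol for the acetamido member and -33.6 kcal/mol for the nitro member: a difference of 0.1 kcal/mol, too close to call.

The acetamido member has a reaction energy of -40.8 kcal/mol at ωB97M-V/def2-TZVP, the nitro member one of -39.2 kcal/mol; the acetamido member's reaction energy is the lower of the two, by 1.6 kcal/mol.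

Subtracting the acetamido member's reaction energy from the nitro member's gives the energy of a formal exchange: the nitro member's reaction forwards, the acetamido member's backwards.

On going from B3LYP-D3(BJ)/def2-SVP to ωB97M-V/def2-TZVP the reaction energy of the acetamido member shifts by -7.1 kcal/mol, the one of the nitro member by -5.6 kcal/mol; that takes the difference from +0.1 kcal/mol to +1.6 kcal/mol: a change of 1.5 kcal/mol.

The count for this class covers 132 pairs built from 150 reactions: signs aside, the median is 5.8 kcal/mol for a reaction energy's shift and 0.5 kcal/mol for a difference's change, and 1.3 kcal/mol bounds the change in eight pairs out of ten; ranking is possible at B3LYP-D3(BJ)/def2-SVP for 92 pairs: at ωB97M-V/def2-TZVP the ranking comes out the same in 77, opposite in none, too close to call in 15; this pair was itself counted.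

If the pair is a new one of this class, the difference at B3LYP-D3(BJ)/def2-SVP is kept as the estimate at ωB97M-V/def2-TZVP, with 1.3 kcal/mol either way covering eight cases out of ten; of the 92 ranked pairs the ranking survives in 77; single reaction energies are shifted at least twice as much, 5.8 kcal/mol against 0.5 kcal/mol in the median; what is measured is the change of level, not the error of either level.

In this pair the difference changes by 1.5 kcal/mol, outside the rule's 1.3 kcal/mol; no ranking can be given at B3LYP-D3(BJ)/def2-SVP; at ωB97M-V/def2-TZVP the acetamido member is the lower.

How often such an estimate holds was counted on some computed cases of the class; for further cases it may hold less often.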